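A: The problem. Take `[H]/[N:1]=[C:7](\C)[C:3](=C)[C:9]#N>>C=[C:3]=[C:7](C)[NH:1][C:9]#N`, in which the cyano group changes its place within one molecule. What follows is electronic energy at B3LYP-D3/TZVP in the gas phase wherever nothing else is named, with each barrier counted from the reactant as the data set optimised it on its own. The saddle point and the energies, at B3LYP-D3/TZVP, come from the RGD1 data set, which assigned the saddle point to this reaction with a trained classifier and reports no path followed from it at a DFT level; ours, on the data set's geometries, are the bond orders and charges, at B3LYP-D3(BJ)/def2-SVP. How high is the barrier, and where between reactant and product does the transition state lie?

B: Read the reactant for me.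

A: C7 carries a methyl group, is doubly bonded to N1 and singly bonded to C3. N1 bears one hydrogen. C3 carries a terminal methylene group and the cyano carbon C9.

B: And the product?

A: The cyano group sits on N1, which keeps its hydrogen. C3 is now the central carbon of an allene. So N1-C9 forms and C3-C9 breaks. C7-C3 rises to a double bond, and C7-N1 drops to a single bond.

B: Which atoms take part at the saddle point?

A: N1, C7, C3 and C9. C9 has to be held by both N1 and C3, so the reacting atoms form a ring of four.

B: Then my questions. How close is C9 to each of its two partners there?

A: The geometry shows 1.46 Å for N1-C9 and 1.87 Å for C3-C9 at the transition state.

B: How much bonding does that mean?

A: A definition is needed here: by bond order is meant the Wiberg bond order in the IAO basis, by charge the IAO charge, at B3LYP-D3(BJ)/def2-SVP on the data set's geometries. The calculation gives a bond order of 0.92 for N1-C9 at the transition state and a bond order of 0.51 for C3-C9.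

B: As shares of each bond's whole change?

A: On that scale, N1-C9 has made 83% of its change in bond order, and C3-C9 has made 54% of its change in bond order. At the transition state, N1-C9 is further along than C3-C9.

B: What of the two bonds in the backbone?

A: The calculation gives a bond order of 1.33 for C7-C3 at the transition state and a bond order of 1.36 for C7-N1.

B: So where does the saddle point stand overall?

A: For the pair, the two forming and breaking bonds have made 68% of their change in bond order on average. By that measure, the saddle point is late.

B: Now the energies. How do the two sides compare?

A: The calculation gives a reaction energy of 23.0 kcal/mol in electronic energy at B3LYP-D3/TZVP in the gas phase (between the molecules of the two sides, each as the data set optimised it on its own).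

B: And the climb to the ring of four?

A: It comes out as a 70.4 kcal/mol barrier in electronic energy at B3LYP-D3/TZVP in the gas phase (above the reactant as the data set optimised it on its own).

B: And for the way back?

A: The calculation gives a reverse barrier of 47.4 kcal/mol in electronic energy at B3LYP-D3/TZVP in the gas phase (above the product as the data set optimised it on its own).

In short: a barrier of 70.4 kcal/mol in electronic energy at B3LYP-D3/TZVP in the gas phase (above the reactant as the data set optimised it on its own); a late transition state.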